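`CC(=O)/[CH:6]=[N+:1](/C)[O-:8].N#CC[N:5]=[CH2:2]`

Study notes on this step, starting from what the drawing gives. On the dipole, C6 carries the acetyl group and one hydrogen and is double-bonded to N1. N1 holds a methyl group and O8; it bears the formal plus charge, and O8 bears the formal minus. On the other partner, N5 carries the cyanomethyl group and is double-bonded to C2, a methylene end. The reaction as drawn: `CC(=O)/[CH:6]=[N+:1](/C)[O-:8].N#CC[N:5]=[CH2:2]>>CC(=O)[C@@H:6]1[N:1](C)[O:8][CH2:2][N:5]1CC#N`.

As drawn, from left to right, this step is a 1,3-dipolar cycloaddition of a nitrone to an imine.

Reading the two sides against each other: C6-N5 forms and O8-C2 forms, so two new bonds close a ring of five atoms, running C6, N1, O8, C2, N5 and back to C6. C6-N1 drops to a single bond, and N5-C2 drops to a single bond. N1-O8 is drawn single on both sides. In the product N1 and O8 carry no formal charge. C6 now has bonds to N1, N5, the acetyl carbon and its hydrogen. C2 is a methylene group between O8 and N5. N5 has bonds to C6, C2 and the cyanomethyl group, and N1 keeps its methyl group. The acetyl and cyano groups are drawn alike on both sides.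

The transition state treated here is the exo one, with its reacting atoms in a ring of five atoms and the acetyl carbonyl group s-trans to the reacting C6-N1 double bond. The path runs in one stage.

Ground rules for everything below: unless something else is named, barriers are counted from the complex of the two partners and given in electronic energy, in the gas phase, at B3LYP-D3(BJ)/def2-SVP. Also, the bond orders are of Wiberg's kind, in the IAO basis.

Now look at the pairs C6 and N5, and O8 and C2, on the way up. 49% of the way along the stretch of the path in which the bonds change, the electronic energy at B3LYP-D3(BJ)/def2-SVP in the gas phase lies 19.6 kcal/mol above the complex of the two partners; C6-N5 measures 2.18 Å (bond order 0.30), O8-C2 measures 1.93 Å (0.42).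

Where does the transition state lie? The transition state lies at 56% of the stretch of the path in which the bonds change.

How high is that saddle point? The calculation gives a barrier that comes to 20.2 kcal/mol in electronic energy above the complex of the two partners at B3LYP-D3(BJ)/def2-SVP in the gas phase. Right beside it stands a barrier that comes to 20.8 kcal/mol in electronic energy above the complex of the two partners at ωB97M-V/def2-TZVP//B3LYP-D3(BJ)/def2-SVP in the gas phase.

How far have the two forming bonds come there? At the transition state the two forming bonds stand, on average, at 46% of their change in bond order; under 40% counts as early and over 60% as late, so it is central; the per cent of the stretch measures something else, the place on the way.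

Now C6-N5 and O8-C2 again, on the other side of the saddle point. 96% of the way along the stretch of the path in which the bonds change, the electronic energy at B3LYP-D3(BJ)/def2-SVP in the gas phase lies 3.0 kcal/mol below the complex of the two partners; C6-N5 measures 1.64 Å (bond order 0.85), O8-C2 measures 1.47 Å (0.92). At 96% of that stretch the path is not yet at its end: the energy there lies 7.1 kcal/mol above the minimum at the product end of the path. The step comes out with a -10.1 kcal/mol reaction energy in electronic energy between the minima at the two ends of the path at B3LYP-D3(BJ)/def2-SVP in the gas phase.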